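`COC(=O)[C:4]1=[C:1](C)[CH2:2][S@:6](=O)[O:9][CH2:5]1>>COC(=O)[C:4]([C:1](C)=[CH2:2])=[CH2:5].O=[S:6]=[O:9]`

`CCC(=O)[C:4]1=[C:1](C)[CH2:2][S@:6](=O)[O:9][CH2:5]1>>CCC(=O)[C:4]([C:1](C)=[CH2:2])=[CH2:5].O=[S:6]=[O:9]`

The pair shown is made of two reactions of a single class: each time, from left to right as drawn, a retro-hetero-Diels-Alder loss of sulfur dioxide from a sultine to a diene.

The single change between the two structures stands on C4: the methoxycarbonyl member bears a methoxycarbonyl group there, the propanoyl member a propanoyl group. Each group is joined to C4 through its carbonyl carbon; where the methoxycarbonyl member has a methoxy group on that carbon, the propanoyl member has an ethyl group. The left-hand side of each reaction holds one molecule, a six-membered ring running through C4, C1, C2, S6, O9 and C5, with a double bond between C1 and C4 and a further oxygen on S6. The right-hand side holds two molecules: an open-chain diene with the carbon sequence C5, C4, C1, C2, and sulfur dioxide, which contains S6, O9 and the further oxygen. In both reactions C2-S6 breaks and C5-O9 breaks, and the ring is gone. C1-C2 rises to a double bond, C4-C5 rises to a double bond and O9-S6 rises to a double bond, while C1-C4 drops to a single bond. On each side the changed group sits directly on C4, an atom whose bonds change: C4 is a ring atom on the left-hand side and an inner carbon of the diene on the right-hand side.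

Neither the kind of energy nor the level changes: each number is an electronic reaction energy at B3LYP-D3(BJ)/def2-SVP; lower means further towards the negative; at 1.0 kcal/mol or less apart, two reaction energies are too close to call; the structures of reactants and products were optimised once, in the gas phase, and both media use them; either member's reaction energy is a difference between the separate, relaxed molecules of the two sides: right-hand side less left-hand side.

In the gas phase the reaction energy of the methoxycarbonyl member is 16.9 kcal/mol and that of the propanoyl member 18.7 kcal/mol: the methoxycarbonyl member is lower in reaction energy by 1.8 kcal/mol.

Taken in a conductor-like polarizable continuum model of toluene, the reaction energy is 17.3 kcal/mol in the methoxycarbonyl member's case and 19.0 kcal/mol in the propanoyl member's; the two differ by 1.7 kcal/mol, with the methoxycarbonyl member the lower.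

Run the propanoyl member's reaction forwards and the methoxycarbonyl member's backwards, on paper: the energy of that exchange is the propanoyl member's reaction energy less the methoxycarbonyl member's.

As the medium changes, the methoxycarbonyl member's reaction energy shifts by +0.4 kcal/mol, the propanoyl member's by +0.3 kcal/mol; that takes the difference from +1.8 kcal/mol to +1.7 kcal/mol: a change of 0.1 kcal/mol.

The count for this class covers 306 pairs built from 266 reactions: one reaction energy shifts by 0.4 kcal/mol and a pair's difference by 0.2 kcal/mol (median sizes); in eight pairs out of ten the difference changes by 0.4 kcal/mol at most; a lower member is named in the gas phase in 159 pairs; in the conductor-like model of toluene that member stays lower in 148, gives way in none, and the call is too close in 11; this pair is one of the pairs counted for the class.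

For a pair of the class that was not counted, estimate the difference in the conductor-like model of toluene by the one in the gas phase; eight times out of ten the two lie within 0.4 kcal/mol; in 148 of the 159 ranked pairs the lower member stays the same; for a single reaction energy the median shift is 0.4 kcal/mol: at least twice a difference's 0.2 kcal/mol; the accuracy of the continuum model is not what these counts test.

For this pair the rule is off by 0.1 kcal/mol, a miss within the 0.4 kcal/mol that covers eight pairs in ten; in the gas phase as in the conductor-like model of toluene, the lower reaction energy belongs to the methoxycarbonyl member.

How often such an estimate holds was counted on some computed cases of the class; for further cases it may hold less often.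

Oxidised sulfur needs a larger basis than def2-SVP. On the same geometries the more reliable ωB97M-V/def2-TZVP gives gas-phase reaction energies of +10.6 kcal/mol for the methoxycarbonyl member and +10.9 kcal/mol for the propanoyl member. By those values the two reaction energies are too close to rank. In toluene, by the same solvent shifts as above, they become +11.0 kcal/mol for the methoxycarbonyl member and +11.2 kcal/mol for the propanoyl member, so there the two reaction energies are too close to rank.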